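Two bonds have to break in `Fc1ccccc1-[n:5]1[n:8][n:9][c:3](C(F)(F)F)[n:2]1>>Fc1ccccc1[N-:5][N+:2]#[C:3]C(F)(F)F.[N:8]#[N:9]`: C3-N9 and N5-N8. Atoms N8 and N9 leave as dinitrogen, and N8-N9 is the triple bond of that molecule. C3-N2 is likewise drawn as a triple bond on the product side. N5 and N2 stay joined, and in the drawn product N5 carries the negative formal charge and N2 the positive one. The fluorophenyl group stays on N5 and the trifluoromethyl group on C3. The tetrazole ring has five atoms, four nitrogens and one carbon, and it is gone in the drawn product.

As drawn, from left to right, this step is a loss of dinitrogen from a 2,5-disubstituted tetrazole to a nitrile imine.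

The saddle point of this step and the minima on both sides were optimised at B3LYP-D3(BJ)/def2-SVP in gas phase, and that is the geometry's own level. Every other level here is a single point on those structures. How high is the barrier at the geometry's own level? How far does the number differ at B3LYP-D3(BJ)/6-31G(d), at ωB97X-D/def2-SVP and at ωB97X-D/def2-TZVP? And what does each of these levels give for the reaction energy?

A convention comes in with the first energy: barriers are counted from the reactant at its lowest located minimum; unless something else is named they are given in electronic energy, in the gas phase, at B3LYP-D3(BJ)/def2-SVP.

The shifts come ahead of the barriers. Take the basis set to start with, keeping the functional of the geometry's own level: in electronic energy in the gas phase, the change from B3LYP-D3(BJ)/def2-SVP to B3LYP-D3(BJ)/6-31G(d)//B3LYP-D3(BJ)/def2-SVP moves the barrier, counted from the reactant at its lowest located minimum, by 0.2 kcal/mol, which counts as about the same. Now the other functional enters, on the basis set of the geometry's own level: in electronic energy in the gas phase, the change from B3LYP-D3(BJ)/def2-SVP to ωB97X-D/def2-SVP//B3LYP-D3(BJ)/def2-SVP raises the barrier, counted from the reactant at its lowest located minimum, by 11.5 kcal/mol. With that same functional on a further basis set, in electronic energy in the gas phase, the change from B3LYP-D3(BJ)/def2-SVP to ωB97X-D/def2-TZVP//B3LYP-D3(BJ)/def2-SVP raises the barrier, counted from the reactant at its lowest located minimum, by 8.7 kcal/mol.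

The barriers themselves come in the same order of levels, opened by the geometry's own level: the barrier in electronic energy above the reactant at its lowest located minimum in the gas phase, always with the saddle point and the minima on both sides as optimised at B3LYP-D3(BJ)/def2-SVP, comes to 37.1 kcal/mol at B3LYP-D3(BJ)/def2-SVP, 37.0 kcal/mol at B3LYP-D3(BJ)/6-31G(d), 48.7 kcal/mol at ωB97X-D/def2-SVP and 45.8 kcal/mol at ωB97X-D/def2-TZVP.

Now the reaction energies, again with the geometry's own level at the head of the series. The calculation arrives at a reaction energy in electronic energy between the separate, relaxed molecules of the two sides at B3LYP-D3(BJ)/def2-SVP in the gas phase that comes to 18.7 kcal/mol. Beside it stands a reaction energy in electronic energy between the separate, relaxed molecules of the two sides at B3LYP-D3(BJ)/6-31G(d)//B3LYP-D3(BJ)/def2-SVP in the gas phase that comes to 20.3 kcal/mol. The single point with the other functional has a reaction energy in electronic energy between the separate, relaxed molecules of the two sides at ωB97X-D/def2-SVP//B3LYP-D3(BJ)/def2-SVP in the gas phase that comes to 26.3 kcal/mol. The last level in the series brings a reaction energy in electronic energy between the separate, relaxed molecules of the two sides at ωB97X-D/def2-TZVP//B3LYP-D3(BJ)/def2-SVP in the gas phase that comes to 19.4 kcal/mol.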